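Two bonds have to be made in `O=c1o[cH:8][cH:3][cH:2][cH:9]1.O=[N+]([O-])/[CH:1]=[CH:5]/C(F)(F)F>>O=C1O[C@H:8]2[CH:3]=[CH:2][C@@H:9]1[C@@H:5](C(F)(F)F)[C@@H:1]2[N+](=O)[O-]`: C9-C5 and C8-C1. No bond has to break. I read the ring of `O=c1o[cH:8][cH:3][cH:2][cH:9]1` atom by atom. The ring oxygen carries C8, then come C3, C2 and C9, and C9 is joined to the carbonyl carbon. In `O=[N+]([O-])/[CH:1]=[CH:5]/C(F)(F)F`, C1 carries the nitro group and C5 carries the trifluoromethyl group. So C5 goes to C9, and C1 goes to C8. The bonding inside the ring has to change as well. C2-C3 rises to a double bond. C9-C2 drops to a single bond. C3-C8 drops to a single bond. C5-C1 drops to a single bond. In the product, C8, C3, C2, C9, C5 and C1 form a ring of six carbons, and the ester group bridges C8 and C9. I have a name for the step now.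

The step drawn here, read from left to right, is a Diels-Alder reaction of a 2-pyrone with an alkene.

I fix the structures before I touch any energy. The saddle point and the minima on both sides were optimised at B3LYP-D3(BJ)/def2-SVP in gas phase. Every other level I use is a single point on those structures. Three questions stay open. How high is the barrier at the level of the geometry? Which way does each other level shift it, and by how much? What reaction energy belongs to each level? Unless something else is named, an energy here is an electronic energy at B3LYP-D3(BJ)/def2-SVP in the gas phase, and a barrier is counted from the separated molecules.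

I commit to an order: one basis set after another, then one functional after another. I begin with a change of basis set: going from B3LYP-D3(BJ)/def2-SVP to B3LYP-D3(BJ)/6-31G(d)//B3LYP-D3(BJ)/def2-SVP, in electronic energy in the gas phase, moves the barrier, counted from the separated molecules, by 0.1 kcal/mol, which counts as about the same. Another basis set comes next: going from B3LYP-D3(BJ)/def2-SVP to B3LYP-D3(BJ)/def2-TZVP//B3LYP-D3(BJ)/def2-SVP, in electronic energy in the gas phase, raises the barrier, counted from the separated molecules, by 6.5 kcal/mol. Now I turn to another functional and basis set: going from B3LYP-D3(BJ)/def2-SVP to M06-2X/6-311+G(d,p)//B3LYP-D3(BJ)/def2-SVP, in electronic energy in the gas phase, raises the barrier, counted from the separated molecules, by 2.2 kcal/mol. The remaining functional comes on that same basis set: going from B3LYP-D3(BJ)/def2-SVP to ωB97X-D/6-311+G(d,p)//B3LYP-D3(BJ)/def2-SVP, in electronic energy in the gas phase, raises the barrier, counted from the separated molecules, by 6.9 kcal/mol.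

The shifts are settled. I now want the barriers themselves, in the same order. In the calculation, keeping the structures of the saddle point and of the minima on both sides as B3LYP-D3(BJ)/def2-SVP gave them, the barrier in electronic energy above the separated molecules in the gas phase is 9.4 kcal/mol at B3LYP-D3(BJ)/def2-SVP, 9.3 kcal/mol at B3LYP-D3(BJ)/6-31G(d), 15.9 kcal/mol at B3LYP-D3(BJ)/def2-TZVP, 11.6 kcal/mol at M06-2X/6-311+G(d,p) and 16.3 kcal/mol at ωB97X-D/6-311+G(d,p).

Now I go to the other end of the step, the reaction energies. The drawn step carries a reaction energy between the separate, relaxed molecules of the two sides, in electronic energy at B3LYP-D3(BJ)/def2-SVP in the gas phase that comes to -30.9 kcal/mol. Beside it stands a reaction energy between the separate, relaxed molecules of the two sides, in electronic energy at B3LYP-D3(BJ)/6-31G(d)//B3LYP-D3(BJ)/def2-SVP in the gas phase that comes to -30.3 kcal/mol. Then comes a reaction energy between the separate, relaxed molecules of the two sides, in electronic energy at B3LYP-D3(BJ)/def2-TZVP//B3LYP-D3(BJ)/def2-SVP in the gas phase that comes to -21.8 kcal/mol. Next stands a reaction energy between the separate, relaxed molecules of the two sides, in electronic energy at M06-2X/6-311+G(d,p)//B3LYP-D3(BJ)/def2-SVP in the gas phase that comes to -34.8 kcal/mol. I close with a reaction energy between the separate, relaxed molecules of the two sides, in electronic energy at ωB97X-D/6-311+G(d,p)//B3LYP-D3(BJ)/def2-SVP in the gas phase that comes to -33.5 kcal/mol.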